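`CCC[C:2](=[CH2:9])[CH2:5][S@@:4](C)=[O:6]`

C9-O6 has to be made and C5-S4 has to be broken in `CCC[C:2](=[CH2:9])[CH2:5][S@@:4](C)=[O:6]>>CCC[C:2]([CH2:9][O:6][S:4]C)=[CH2:5]`. The step drawn here, read from left to right, is a [2,3]-sigmatropic rearrangement of an allylic sulfoxide or selenoxide (the Mislow-Evans type).

What does the reactant hold at its reacting atoms? It is one neutral, open-chain molecule, drawn with no formal charges. S4 carries three groups: the methyl group, O6 and the methylene carbon C5, and the drawing marks S4 as a stereocentre. C5 links S4 to C2. C2 bears the propyl chain and stands in a double bond to C9, a methylene end with two hydrogens.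

How far apart are the two ends of the new bond? C9 and O6 are unbonded in the reactant, and the path between them runs through C2, C5 and S4. These five atoms are the reacting atoms, and at the saddle point they form a ring of five atoms.

What becomes of the bonds along that path? C5-S4 breaks, which parts S4 from C5. C2-C5 rises to a double bond. C9-C2 drops to a single bond. S4-O6, drawn double in the reactant, drops to a single bond.

What is new in the product? C9 now bears O6, and O6 links it to S4, so S4 has two neighbours, O6 and the methyl group, and the stereocentre mark is gone. C5 is now the methylene end. C2 still bears three carbons: the propyl chain, C5 and C9. Each carbon keeps its hydrogens.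

Gas phase, electronic energies, barriers from the reactant at its lowest located minimum; the geometries come from B3LYP-D3(BJ)/def2-SVP.

At B3LYP/def2-SVP this step's barrier is 15.5 kcal/mol, at B3LYP-D3(BJ)/def2-SVP 13.9 kcal/mol: a move by -1.6 kcal/mol.

The 99 steps of its class computed alike show -0.8 kcal/mol in the median for that change, eight of ten between -1.5 kcal/mol and +0.1 kcal/mol: this step lies under the lower end of that span.

A next step of this class computed alike: its barrier at B3LYP/def2-SVP plus the class's median, give or take 0.9 kcal/mol, is what to expect at B3LYP-D3(BJ)/def2-SVP: it held in eight of ten or more of these steps.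

This step's own sum, 14.7 kcal/mol, misses its barrier at B3LYP-D3(BJ)/def2-SVP by 0.8 kcal/mol: within the allowance; that allowance is the span's longer side: a step can lie beyond the nearer end of the span and within the allowance; taken as it is, the barrier at B3LYP/def2-SVP misses that at B3LYP-D3(BJ)/def2-SVP by 1.6 kcal/mol; this step is one of the 99 steps counted. B3LYP-D3(BJ)/def2-SVP puts this step's barrier too low: on the same geometries ωB97M-V/def2-TZVP gives 28.4 kcal/mol.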